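How close can someone come to this transition state by reasoning from the drawn structures alone?

Let us begin with what the forecaster could see, and what stayed hidden from it. It could see the structures, the bonds that change, the level of theory and the medium. Every number of the calculation stayed hidden. You can stand where it stood, with the same drawing in front of you: `c1ccc([C:1]#[N+:2][S-:3])cc1.CCCC[C:9]#[CH:5]>>CCCC[c:9]1[c:1](-c2ccccc2)[n:2][s:3][cH:5]1`.

The step drawn here, read from left to right, is a 1,3-dipolar cycloaddition of a nitrile sulfide to an alkyne. Partner A is `[S-:3][N+:2]#[C:1]c1ccccc1`, which bears C1, N2 and S3, and partner B is `[CH:5]#[C:9]CCCC`, which bears C5 and C9.

Read the drawing slowly before you think of any energy. In partner A a phenyl ring carries C1, and C1 is joined to N2 by a triple bond. N2 bears a formal positive charge and is joined to S3, which bears a formal negative charge. In partner B the triple bond runs between C9 and C5. C9 carries a butyl chain, and C5 is the terminal carbon with its hydrogen. Two new bonds must form, C1-C9 and S3-C5. The product holds a five-membered ring of three carbons, one nitrogen and one sulfur, with the phenyl ring and the butyl chain on neighbouring ring carbons.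

From these structures the forecaster reasoned that partner A should be a reactive dipole. It reasoned that the sulfur lone pairs should lie high and that the carbon-nitrogen-sulfur unit should be weakly bound. It expected the phenyl group to delocalize the dipole slightly and to add a little to the barrier. It judged the alkyl alkyne an unactivated partner. The forecaster concluded that the barrier should be low.

For the geometry the forecaster reasoned that the large sulfur atom should form long bonds. It expected S3-C5 to stand at a greater distance than C1-C9 at the saddle point. The forecaster reasoned that a low barrier and a strongly exothermic ring closure should place the saddle point early.

Now let us turn to the calculation. Here the level is ωB97M-V/def2-TZVP//B3LYP-D3(BJ)/def2-SVP in the gas phase, energies are told in electronic energy and a barrier is measured from the separated molecules, save where something else is named. Start with the two ends of the drawing, where the calculation finds a reaction energy that comes to -84.4 kcal/mol between the separate, relaxed molecules of the two sides, in electronic energy at ωB97M-V/def2-TZVP//B3LYP-D3(BJ)/def2-SVP in the gas phase. Between those ends lies the route itself, and the path runs in one stage. The climb to its saddle point comes out as a 12.3 kcal/mol barrier above the separated molecules, in electronic energy at ωB97M-V/def2-TZVP//B3LYP-D3(BJ)/def2-SVP in the gas phase. The blind forecast of 15.0 kcal/mol for the barrier in electronic energy above the separated molecules at ωB97M-V/def2-TZVP//B3LYP-D3(BJ)/def2-SVP in the gas phase lies 2.7 kcal/mol over the calculated value.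

Next comes the geometry of that saddle point, one forming bond at a time. Take the bond between the nitrile carbon and the internal alkyne carbon, where the optimised structure has C1-C9 at 2.34 Å at the transition state. The forecast of 2.25 Å for C1-C9 is 0.09 Å shorter than the calculated value and counts as a hit. Then look at the sulfur end, where the same structure has S3-C5 at 2.65 Å. The forecast of 2.55 Å for S3-C5 is 0.10 Å shorter than the calculated value and counts as a hit. For scale, the finished ring has C1-C9 at 1.45 Å at the product end of the path and S3-C5 at 1.72 Å.

The next question is how much bonding stands behind those distances, and that needs a second yardstick. Charges are IAO charges and bond orders are Wiberg bond orders in the IAO basis, at B3LYP-D3(BJ)/def2-SVP. In these terms the saddle point has C1-C9 with a bond order of 0.23 at the transition state and S3-C5 with a bond order of 0.26. The two bonds drawn as triple in the reactants appear there as C1-N2 with a bond order of 2.16 and C9-C5 with a bond order of 2.59.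

What about charge passing between the two molecules? Partner A has given up 0.04 e of charge at the transition state, and partner B has taken up 0.04 e of charge at the transition state. The sulfur terminus can be read against its start: the path opens with S3 with a charge of -0.10 e at the reactant end of the path and reaches S3 with a charge of 0.05 e at the transition state. The alkyne carbon facing it runs from C5 with a charge of -0.24 e at the reactant end of the path to C5 with a charge of -0.22 e at the transition state.

One question remains, which is where along the path the saddle point lies. Measure each forming bond against its product value: C1-C9 has covered 19% of the way to its product bond order, and S3-C5 has covered 21% of the way to its product bond order. Set side by side, S3-C5 and C1-C9 are about equally far along at the transition state, with a synchronicity of 0.95 at the transition state. On average the two forming bonds stand at 20% of their change in bond order at the transition state. The blind forecast that the transition state would be early holds: the saddle point is early.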